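`CC(O)[NH:3][O:7][CH2:6]O`

The bond to be made is C6-N3 and the bond to be broken is C6-O7, both read from the reaction as drawn: `CC(O)[NH:3][O:7][CH2:6]O>>C[C@H](O)[N@@H+:3]([O-:7])[CH2:6]O`. A carbon-nitrogen bond forms and a carbon-oxygen bond breaks: this step and the other members of its class, steps that start from one molecule, taken from two public data sets and computed anew, share this pattern of bonds. For the class it counts which bonds change and which of them share an atom, nothing else in the molecule; no member has more than 10 non-hydrogen atoms. The reactant is an open chain with no ring and no formal charge. At one end, a methyl group stands on a carbon that bears a hydroxyl group and one hydrogen, and that carbon is bonded to N3. N3 carries one hydrogen and a single bond to O7, which links it to the methylene carbon C6. C6 bears two hydrogens and another hydroxyl group. The three reacting atoms stand in the sequence N3, O7, C6, with O7 in the middle. The step carries C6 across from O7 to N3. In the product, the new bond C6-N3 gives N3 four neighbours: a hydrogen, C6, O7 and the carbon bearing the methyl group; N3 now bears a formal positive charge. O7, with the C6-O7 bond lost, is bonded to N3 alone and bears a formal negative charge. The product as drawn also specifies the configuration at N3 and at the carbon bearing the methyl group, which the reactant as drawn leaves open. Geometries from B3LYP-D3(BJ)/def2-SVP; on them electronic energies in the gas phase, barriers from the minimum at the reactant end of the path. This step's barrier reads 70.5 kcal/mol at B3LYP/def2-SVP and 69.9 kcal/mol at B3LYP-D3(BJ)/def2-SVP, a move by -0.6 kcal/mol. For that change the class's median is -0.8 kcal/mol over 120 steps computed alike; eight of ten lie between -1.8 kcal/mol and -0.2 kcal/mol; this step lies inside that span. The class's median move, -0.8 kcal/mol, is smaller than the allowance, so it is the allowance that counts; the barrier at B3LYP-D3(BJ)/def2-SVP of a next step computed alike is estimated by its barrier at B3LYP/def2-SVP with the class's median added, give or take 1.0 kcal/mol: of the steps counted, eight of ten or more bear that out. Left as it stands, this step's 70.5 kcal/mol at B3LYP/def2-SVP lies 0.6 kcal/mol from its barrier at B3LYP-D3(BJ)/def2-SVP; once the median is added the distance is 0.2 kcal/mol (the sum: 69.7 kcal/mol): within the allowance. The 120 steps counted include this step.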